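`C[S@:5](=[O:7])[S:6][CH2:8]c1cc(F)cc(F)c1`

What happens to the bonds of this thiosulfinate, and how high is the barrier of the step?

Start with the ring that the reacting atoms form at the saddle point, five atoms in all: H8, O7, S5, S6 and C8. The reaction as drawn is `C[S@:5](=[O:7])[S:6][CH2:8]c1cc(F)cc(F)c1>>C[S:5][OH:7].Fc1cc(F)cc([CH:8]=[S:6])c1`.

The step drawn here, read from left to right, is a syn elimination of a thiosulfinate over five centres, giving a thiocarbonyl compound and a sulfenic acid.

Begin with the reactant. S5 is a stereocentre as drawn; it bears a methyl group, a double bond to O7 and a single bond to S6. S6 is a divalent sulfur that links S5 to C8. C8 is a benzylic methylene carbon: it bears H8, a further hydrogen and a phenyl ring with fluorine atoms at both positions meta to C8.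

Now the changes. The new bond is H8-O7, made at the oxygen on S5. H8-C8 breaks, and S6-S5 breaks. S5-O7 drops to a single bond, and C8-S6 rises to a double bond.

In the sulfenic acid, O7 is a hydroxyl oxygen, and S5 now bears just the methyl group and O7. In the thiocarbonyl compound, S6 is a terminal sulfur, and C8 now bears one hydrogen and the fluorinated ring.

In this class one molecule passes through the saddle point; level, geometries and harmonic frequencies: B3LYP-D3(BJ)/def2-SVP; an ideal gas, 298.15 K, 1 atm; barriers count from the reactant at its lowest located minimum. A free energy of activation holds more than the electronic barrier: the changes in zero-point energy and thermal enthalpy, and the entropy change times minus the temperature. -3.8 kcal/mol: that is the correction of this step, whose barrier is 14.9 kcal/mol in electronic energy and 11.1 kcal/mol in free energy. 32 steps of the class are counted: their median correction is -3.3 kcal/mol, and four of five run from -3.8 kcal/mol to -2.8 kcal/mol; this step's correction lies at the lower end of that range. To estimate a further step of this class, take 3.3 kcal/mol off its electronic barrier and expect to be within 0.5 kcal/mol, as for at least four in five counted steps. Checked on this step itself: 11.6 kcal/mol from the rule, 11.1 kcal/mol from the calculation, a distance of 0.5 kcal/mol, inside the margin. A basis as small as def2-SVP describes oxidised sulfur poorly. On the same geometries the more reliable ωB97M-V/def2-TZVP gives this step an electronic barrier of 25.0 kcal/mol.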